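`C[C:1](C[CH:2]=[O:8])([NH2:5])[CH2:7]O`

What has to happen to the bonds C7-C2, O8-H5, C1-C7 and N5-H5, made or broken, in `C[C:1](C[CH:2]=[O:8])([NH2:5])[CH2:7]O>>[H]/[N:5]=[C:1](\C)C[CH:2]([OH:8])[CH2:7]O`? In this step a carbon-carbon bond forms, a hydrogen-oxygen bond forms, a carbon-carbon bond breaks, a hydrogen-nitrogen bond breaks, a carbon-nitrogen single bond becomes a double bond and a carbon-oxygen double bond becomes a single bond; the steps of its class, steps that start from one molecule, taken from a public data set and computed anew, all share this pattern of bonds between the same elements. Of a structure only the changing bonds, and which of them have an atom in common, decide on membership; 10 non-hydrogen atoms is the largest member's size.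

The bonds to make are C7-C2 and O8-H5, and the bonds to break are C1-C7 and N5-H5. The reactant is an open chain. C1 bears four groups: a methyl group, the amino group through N5, the hydroxymethyl group through C7, and a methylene group that links it to the aldehyde carbon C2. N5 carries two hydrogens, one of them H5. C7 carries two hydrogens and a hydroxyl group. C2 carries one hydrogen and is double-bonded to O8. C1-N5 rises to a double bond and C2-O8 drops to a single bond. At the saddle point the reacting atoms C1, C7, C2, O8, H5 and N5 form a ring of six atoms. The product is again an open chain: C1 bears the methyl group, the methylene group and the double bond to N5, which carries one hydrogen; C2 bears the hydroxymethyl group, a hydroxyl group made of O8 and the former H5, one hydrogen and the methylene group.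

One level throughout, B3LYP-D3(BJ)/def2-SVP, gas phase, geometries and harmonic frequencies included; in this class one molecule passes through the saddle point; each barrier is taken from the minimum at the reactant end of the path. At absolute zero the vibrations still hold energy, the zero-point energy; its change up to the saddle point corrects the electronic barrier. In electronic energy the barrier is 61.5 kcal/mol, with zero-point energy 59.2 kcal/mol: this step's correction comes to -2.3 kcal/mol. In the 53 steps counted for this class the median correction is -3.3 kcal/mol, four in five from -4.6 kcal/mol to -1.9 kcal/mol; this step's correction lies inside that range. An estimate for a further step of the class: its electronic barrier with 3.3 kcal/mol taken off, give or take 1.4 kcal/mol; at least four counted steps in five bear that out. For this step the median correction gives 58.2 kcal/mol, the computed barrier 59.2 kcal/mol: a gap of 1.0 kcal/mol, inside the margin. With the geometries unchanged, a better level, ωB97M-V/def2-TZVP, gives this step an electronic barrier of 69.4 kcal/mol.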